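Begin with the alkene, `COC(=O)C[C:9](C)=[CH2:5]`, and look at what sits on its two carbons. C9 carries a methyl group and a methylene arm that ends in the ester group. C5 carries nothing but its two hydrogens: it is a bare methylene end. Where is the ester group, then? It sits at the end of the arm, one carbon away from C9, and you will see that no new bond touches it.

Now the partner, `[CH:1]#[N+:3][CH2-:4]`. You have three atoms in a row. C1 carries one hydrogen and a triple bond to N3, N3 has the formal positive charge, and C4 is a methylene end with the formal negative charge.

What can these two molecules do? Each end of the three-atom unit takes one alkene carbon, and you can pair them in two ways. Path 2 is drawn as `[CH:1]#[N+:3][CH2-:4].COC(=O)C[C:9](C)=[CH2:5]>>COC(=O)C[C@@:9]1(C)[CH:1]=[N:3][CH2:4][CH2:5]1`. Here C1-C9 forms and C4-C5 forms. Path 1 pairs the atoms the other way: C1-C5 forms and C4-C9 forms, and you arrive at `COC(=O)C[C@@:9]1(C)[CH2:5][CH:1]=[N:3][CH2:4]1`. On each path the alkene bond between C5 and C9 drops to a single bond. Count the ring atoms of either product: C1, N3, C4, C5 and C9, five in all. The two products differ in what stands beside C9. In `COC(=O)C[C@@:9]1(C)[CH:1]=[N:3][CH2:4][CH2:5]1`, C9 is bonded to the ring carbon C1, which is double-bonded to N3. In `COC(=O)C[C@@:9]1(C)[CH2:5][CH:1]=[N:3][CH2:4]1`, C9 stands between the two ring methylenes C4 and C5.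

Which pairing would you bet on from the drawings alone? The forecaster reasoned that C1 would lead the bond formation in the transition state. That leading atom should seek the open terminal carbon C5. The small methylene end C4 could then close onto C9 with ease. Path 2 would place the leading bond on the substituted carbon C9, and the forecaster thought that this arrangement would be the poorer one. The forecaster expected that path 1 would have the lower barrier, and it guessed a size for the gap between the two.

From here on, energies are given in electronic energy at ωB97M-V/def2-TZVP//B3LYP-D3(BJ)/def2-SVP in the gas phase and a barrier is counted from the separated molecules, unless something else is named. Now the ordering of the barriers in the calculation: the blind forecast that path 1 would have the lower barrier does not hold: the barrier in electronic energy above the separated molecules at ωB97M-V/def2-TZVP//B3LYP-D3(BJ)/def2-SVP in the gas phase on path 2, 8.3 kcal/mol, is lower than that on path 1, 9.7 kcal/mol. The blind forecast of 2.5 kcal/mol for the gap by which path 1 would lie below the other, both barriers taken in electronic energy above the separated molecules at ωB97M-V/def2-TZVP//B3LYP-D3(BJ)/def2-SVP in the gas phase, came out 3.9 kcal/mol too large.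

What do the two transition states look like? You need one convention for that: bond orders are Wiberg bond orders in the IAO basis, at B3LYP-D3(BJ)/def2-SVP. Start with path 2, where C1-C9 at the transition state of path 2, 2.40 Å, is shorter than C4-C5, 2.46 Å. And the bond orders on this path? C1-C9 has made 25% of its change in bond order at the transition state of path 2, and C4-C5 has made 26% of its change in bond order. Put in one clause, C4-C5 and C1-C9 are about equally far along at the transition state of path 2.

Turn to path 1 and ask the same two questions. The optimised structure answers the one on distances: C1-C5 at the transition state of path 1, 2.39 Å, is shorter than C4-C9, 2.48 Å. For the bond orders, C1-C5 has made 26% of its change in bond order at the transition state of path 1, and C4-C9 has made 24% of its change in bond order. Again you can put it in one clause: at the transition state of path 1, C1-C5 and C4-C9 are about equally far along.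

You now have both saddle points in front of you. Where do they stand along their paths? The transition state is early in both paths.

What, then, is the verdict on the fork? Path 2 is favoured over path 1, of the paths computed. In numbers, the barrier in electronic energy above the separated molecules at ωB97M-V/def2-TZVP//B3LYP-D3(BJ)/def2-SVP in the gas phase of path 1 lies 1.4 kcal/mol above that of path 2.

Two comparisons remain for you to read. Look at the two products: the reaction energy in electronic energy between the separate, relaxed molecules of the two sides at ωB97M-V/def2-TZVP//B3LYP-D3(BJ)/def2-SVP in the gas phase on path 1, -76.8 kcal/mol, is lower than that on path 2, -75.6 kcal/mol. Last, take the pair of barriers once more: the barrier in electronic energy above the separated molecules at B3LYP-D3(BJ)/def2-SVP in the gas phase on path 2, 5.2 kcal/mol, is lower than that on path 1, 6.7 kcal/mol.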